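`[H]/N=[C:7]1/C[CH:6]1[NH2:2]`

Which of the bonds C7-H6, C6-H6, C6-C7 and C6-N2 are made, and which are broken, in `[H]/N=[C:7]1/C[CH:6]1[NH2:2]>>[H]/N=[CH:7]/C[C-:6]=[NH2+:2]`?

A carbon-hydrogen bond forms, a carbon-carbon bond breaks, a carbon-hydrogen bond breaks and a carbon-nitrogen single bond becomes a double bond: this step and the other members of its class, steps that start from one molecule, taken from two public data sets and computed anew, share this pattern of bonds. The sorting looks at the changing bonds and at which of them share an atom, at nothing beyond in the molecule; the members hold up to 10 non-hydrogen atoms.

What is the reactant? It is one uncharged molecule built on a three-membered carbon ring of C6, C7 and one unlabelled methylene carbon. C7 carries an imine nitrogen outside the ring through a double bond, and that nitrogen bears one hydrogen. C6 carries H6 and the amino nitrogen N2, which bears two hydrogens.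

What changes at the named atoms? C6-C7 breaks, and the ring opens. C6-H6 breaks and C7-H6 forms, in the same step. C6-N2 rises to a double bond. At the saddle point, three of the four named atoms form a ring, and the fourth lies outside it.

What is new in the product? It is an open chain. C7 now bears the former H6 beside its imine nitrogen. C6 bears a formal negative charge and N2 a formal positive charge, at the two ends of their new double bond.

In this class one molecule passes through the saddle point; level, geometries and harmonic frequencies: B3LYP-D3(BJ)/def2-SVP, gas phase; both barriers count from the minimum at the reactant end of the path. A barrier with zero-point energy is the electronic barrier plus the change in the energy that vibrations retain at absolute zero. This step's barrier: 64.2 kcal/mol in electronic energy, 61.0 kcal/mol with zero-point energy; the correction is -3.2 kcal/mol. 89 steps counted for the class: a median correction of -5.0 kcal/mol, four in five between -5.6 kcal/mol and -4.2 kcal/mol; this step's correction lies over that range. An estimate for a further step of the class: its electronic barrier with 5.0 kcal/mol taken off, give or take 0.8 kcal/mol; at least four counted steps in five bear that out. For this step the median correction gives 59.2 kcal/mol, the computed barrier 61.0 kcal/mol: a gap of 1.8 kcal/mol, outside the margin.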